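`O=[C:6]([CH:4]=[N+:2]=[N-:9])[CH2:1]Cc1ccc(Cl)cc1`

Bonds to make and break here: C1 moves from C6 to C4, meaning C1-C4 forms and C1-C6 breaks, and C4-N2 breaks as well. Two further bonds change their order in the same step: C6-C4 rises to a double bond and N2-N9 rises to a triple bond. The whole thing as drawn: `O=[C:6]([CH:4]=[N+:2]=[N-:9])[CH2:1]Cc1ccc(Cl)cc1>>[N:9]#[N:2].O=[C:6]=[CH:4][CH2:1]Cc1ccc(Cl)cc1`.

The reactant is `[N-]=[N+]=CC(=O)CCc1ccc(Cl)cc1`, a neutral molecule, and with labels it is `O=[C:6]([CH:4]=[N+:2]=[N-:9])[CH2:1]Cc1ccc(Cl)cc1`. Walking along it: C6 is the carbonyl carbon, with three neighbours, namely the oxygen, C4 and C1. C4 carries one hydrogen and the diazo group. In that group N2 is the inner nitrogen, with the formal plus charge, and N9 is the terminal one, with the formal minus charge. C1 is a methylene, joined on its other side to a second, unlabelled methylene. That one carries a benzene ring with a chlorine para to the chain. Neither the ring nor the chlorine has a reacting atom in it.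

Two products come out. One is `[N:9]#[N:2]`, molecular nitrogen, made of N2 and N9. The other is `O=[C:6]=[CH:4][CH2:1]Cc1ccc(Cl)cc1`, a ketene, and it holds everything else. Where each group ends up: the oxygen stays on C6, which is now the central carbon of the ketene unit. C4 keeps its hydrogen and now bears the chain through C1. The unlabelled methylene and the para-chlorophenyl ring sit at the end of that chain, connected exactly as in the reactant. Neither product carries a formal charge.

56 reactions that we have computed ourselves make up a card of this reaction's class: each, as drawn, a Wolff rearrangement, each with a path that joins its two ends; all of them start from a diazoketone in which a primary carbon shifts (Wolff). Energies are electronic energies at ωB97M-V/def2-TZVP//B3LYP-D3(BJ)/def2-SVP in the gas phase; a barrier counts from the minimum at the reactant end of the path. Eight of ten barriers of the card lie between 33.0 kcal/mol and 36.1 kcal/mol; the median is 34.0 kcal/mol. With each member left out in turn, the median of the others misses its barrier by 1.0 kcal/mol on the mean and comes within two kcal/mol for 88% of them. The card's estimate for this reaction, made without it, comes to 34.0 kcal/mol. Computed for this reaction itself, the barrier is 32.9 kcal/mol. This barrier lies at the lower edge of the span in which eight of ten of the card's barriers lie. The estimate came out 1.1 kcal/mol too high, a miss about as large as the card's mean error of 1.0 kcal/mol. At the saddle point, for C1-C4 the card's middle eight tenths run from 2.20 Å to 2.24 Å, the card's estimate is 2.22 Å, the calculated length 2.22 Å; for C1-C6 the card's middle eight tenths run from 1.59 Å to 1.64 Å, the card's estimate is 1.60 Å, the calculated length 1.59 Å; for C4-N2 the card's middle eight tenths run from 2.11 Å to 2.23 Å, the card's estimate is 2.19 Å, the calculated length 2.20 Å. As judged by how far its bonds have changed, the saddle point is early.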